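Which bonds does this step make, which bonds does it lose, and where does it stand in its class?

In `COC(=O)[N-:3]/[N+:9](C)=[N:7]/C.c1coc([C:6]#[CH:2])n1>>COC(=O)[N:3]1[N:9](C)[N:7](C)[C:6](c2ncco2)=[CH:2]1`, a methoxycarbonyl group sits on N3, one methyl group sits on N9 and another on N7, an oxazole ring sits on C6, and a hydrogen sits on C2. As drawn, from left to right, this step is a 1,3-dipolar cycloaddition of an azimine to an alkyne.

The azimine is an open chain of three nitrogens, running N3, N9, N7. N3 bears a formal negative charge and N9 a formal positive charge, and N7-N9 is drawn as a double bond. The other reactant is a terminal alkyne, with C6 and C2 joined by a triple bond. C6 is attached to the oxazole at the ring carbon that stands between the ring oxygen and the ring nitrogen. The right side holds a single molecule, a neutral five-membered ring of three nitrogens and two carbons. N7-C6 is a new bond, and N3-C2 is a new bond. Each of the two joins an end of the nitrogen chain to an end of the alkyne: the nitrogen with the ester group meets the carbon with the hydrogen, and the nitrogen with the methyl group meets the carbon with the oxazole. N7-N9 drops to a single bond. C6-C2, a triple bond on the left, is a double bond on the right. The formal charges on N3 and N9 are gone on the product side. N7 ends with three single bonds, to N9, its methyl group and C6.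

The geometries come from B3LYP-D3(BJ)/def2-SVP and stay the same at both levels; each reaction energy is taken between the separate, relaxed molecules of the two sides; all energies are electronic energies in the gas phase. The reaction energy of this step is -70.9 kcal/mol at B3LYP-D3(BJ)/def2-SVP, -61.0 kcal/mol at B3LYP-D3(BJ)/def2-TZVP, a shift of +9.9 kcal/mol. In this class, with 413 steps counted, shifts run from +7.8 kcal/mol to +11.4 kcal/mol in eight cases of ten, with a median of +9.5 kcal/mol; this step, one of those counted, lies inside that span. Given a further step of the class, the reaction energy at B3LYP-D3(BJ)/def2-TZVP is estimated as the one at B3LYP-D3(BJ)/def2-SVP plus 9.5 kcal/mol, usually to within 1.9 kcal/mol, that span's farthest reach from its median; the margin tells how well the one level can stand in for the other in this class, not how accurate either is. Worked on this step, -70.9 kcal/mol plus 9.5 kcal/mol makes -61.4 kcal/mol; the value computed at B3LYP-D3(BJ)/def2-TZVP is -61.0 kcal/mol; the difference, 0.4 kcal/mol, is inside the margin.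

How often such an estimate holds was counted on some computed cases of the class; for further cases it may hold less often.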